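`Fc1ccc([C:3]#[N+:5][O-:9])cc1.FC(F)(F)[C:6]#[CH:1]>>Fc1ccc(-[c:3]2[n:5][o:9][cH:1][c:6]2C(F)(F)F)cc1`

`Fc1ccc([C:3]#[N+:5][O-:9])cc1.C1CC1[C:6]#[CH:1]>>Fc1ccc(-[c:3]2[n:5][o:9][cH:1][c:6]2C2CC2)cc1`

The two reactions drawn here belong to one class: read from left to right, each is a 1,3-dipolar cycloaddition of a nitrile oxide to an alkyne.

One change separates the two structures: the trifluoromethyl member carries a trifluoromethyl group on C6 of its alkyne, and the cyclopropyl member carries a cyclopropyl group on that same atom. Everything else in the drawings is shared. The nitrile oxide is the same molecule in both: a fluorophenyl ring with the chain of C3, N5 and O9 attached through C3, at the ring carbon opposite the fluorine. C3-N5 is drawn as a triple bond, N5 bears the formal plus charge and O9 the formal minus charge. Each alkyne is terminal: C6-C1 is a triple bond and C1 carries one hydrogen. Two bonds form in both reactions, C3-C6 and O9-C1, and no bond is drawn as breaking. Note for later: the changed group is attached directly to C6, a reacting atom and one end of the new bond C3-C6. The products are five-membered rings, running C3, N5, O9, C1, C6 and back to C3. In them C6-C1 and C3-N5 are both ring bonds, neither one triple, and the formal charges on N5 and O9 are gone. C3 keeps the fluorophenyl ring, C1 keeps its hydrogen, and C6 keeps the group that tells the two products apart.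

The zero of both barriers is the separated molecules; the energies in both media rest on the geometries optimised in the gas phase; a gap is called only where it is larger than 1.0 kcal/mol; every barrier below is an electronic energy at B3LYP-D3(BJ)/def2-SVP.

In the gas phase the calculation gives 6.7 kcal/mol for the trifluoromethyl member and 11.8 kcal/mol for the cyclopropyl member: the two lie 5.1 kcal/mol apart, and the trifluoromethyl member has the lower barrier.

The trifluoromethyl member's barrier stands at 7.8 kcal/mol and the cyclopropyl member's at 12.9 kcal/mol in a conductor-like polarizable continuum model of toluene; the trifluoromethyl member's is the lower by 5.1 kcal/mol.

With the change of medium the trifluoromethyl member's barrier moves by +1.1 kcal/mol and the cyclopropyl member's by +1.1 kcal/mol: taken as the cyclopropyl member's barrier less the trifluoromethyl member's, the gap is +5.1 kcal/mol before the change and after, the same to the tenth.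

For the 244 pairs counted in this class, which 171 reactions make up, the sizes of the moves have these medians: 1.1 kcal/mol for a barrier, 0.2 kcal/mol for a gap; for eight of ten gaps the move is 0.5 kcal/mol or less; where the gap is called in the gas phase, in 130 pairs, the order holds in the conductor-like model of toluene in 116, turns in none and is too close to call in 14; this pair is among those counted.

Where a further pair of the class comes in, the estimate of the gap in the conductor-like model of toluene is the gap in the gas phase, to within 0.5 kcal/mol in eight cases of ten; the barriers themselves move at least twice as far: 1.1 kcal/mol in the median against 0.2 kcal/mol; what is counted is what the change of medium does to a pair's gap, not the error of the continuum model.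

The gap of this pair moves by 0.0 kcal/mol, which lies within the 0.5 kcal/mol that covers eight cases of ten; the pair's order holds: the trifluoromethyl member has the lower barrier in the gas phase and in the conductor-like model of toluene.

How often such an estimate holds was counted on some computed cases of the class; for further cases it may hold less often.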